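Notes on the azide plus alkyne fork. Start with what sits where in `Clc1cccc([N:3]=[N+:6]=[N-:4])c1.c1cc([C:7]#[CH:2])co1>>Clc1cccc(-[n:3]2[n:6][n:4][cH:2][c:7]2-c2ccoc2)c1`. In `[N-:4]=[N+:6]=[N:3]c1cccc(Cl)c1` the azide chain runs N3, N6, N4. N3 carries the chlorophenyl ring, N6 is the central nitrogen with the formal plus charge, and N4 is the terminal nitrogen with the formal minus charge. The chlorine is separated from the ring carbon bonded to N3 by one ring carbon. In `[CH:2]#[C:7]c1ccoc1` the triple bond joins C7 and C2. C7 carries the furan ring, and C2 is the terminal carbon with its hydrogen.

Either way a five-membered ring closes from the three nitrogens and the two alkyne carbons, and two bonds form. The only question is which end meets which. The substituted carbon at substituted nitrogen path forms N3-C7 and N4-C2 and ends at `Clc1cccc(-[n:3]2[n:6][n:4][cH:2][c:7]2-c2ccoc2)c1`, with the chlorophenyl ring and the furan ring on neighbouring ring atoms. The substituted carbon at terminal nitrogen path forms N3-C2 and N4-C7 and ends at `Clc1cccc(-[n:3]2[cH:2][c:7](-c3ccoc3)[n:4][n:6]2)c1`, where C2 and its hydrogen stand between N3 and C7.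

The forecaster reasoned that the chlorine would make the azide a better acceptor. It reasoned that the furan ring would act as a donor, with C2 carrying the larger share of the alkyne's donor orbital. The forecaster mistook N3 for the better acceptor end, which in an azide is the terminal nitrogen, N4. On that mistaken premise, the forecaster expected that pairing C2 with N3 would favour the path that puts C7 on N4. The forecaster argued that the rival path would need extra distortion to set the furan ring beside the chlorophenyl ring. The forecaster judged that both effects would point the same way. The forecaster expected that the substituted carbon at terminal nitrogen path would have the lower barrier, and it guessed a definite gap between the two paths.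

The setting, unless another is named: electronic energy, ωB97M-V/def2-TZVP//B3LYP-D3(BJ)/def2-SVP, the gas phase, with a barrier measured from the separated molecules. The blind forecast that the substituted carbon at terminal nitrogen path would have the lower barrier does not hold: the barrier in electronic energy above the separated molecules at ωB97M-V/def2-TZVP//B3LYP-D3(BJ)/def2-SVP in the gas phase on the substituted carbon at terminal nitrogen path, 20.0 kcal/mol, is higher than that on the substituted carbon at substituted nitrogen path, 18.7 kcal/mol. On the size of the gap, the blind forecast of 1.5 kcal/mol for the gap by which the substituted carbon at terminal nitrogen path would lie below the other, both barriers taken in electronic energy above the separated molecules at ωB97M-V/def2-TZVP//B3LYP-D3(BJ)/def2-SVP in the gas phase, came out 2.8 kcal/mol too large. The substituted carbon at substituted nitrogen path is favoured over the substituted carbon at terminal nitrogen path, of the paths computed, and the barrier in electronic energy above the separated molecules at ωB97M-V/def2-TZVP//B3LYP-D3(BJ)/def2-SVP in the gas phase of the substituted carbon at terminal nitrogen path lies 1.3 kcal/mol above that of the substituted carbon at substituted nitrogen path.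

Now to what sets the two saddle points apart. Charges are IAO charges and bond orders are Wiberg bond orders in the IAO basis, at B3LYP-D3(BJ)/def2-SVP. Position along the reaction coordinate comes first: the transition state is early in both paths. On the substituted carbon at substituted nitrogen path the reacting atoms form a ring of five atoms at the transition state.

How evenly do the two new bonds form on each path? The synchronicity at the transition state of the substituted carbon at substituted nitrogen path, 0.78, is smaller than that at the transition state of the substituted carbon at terminal nitrogen path, 0.99. Looking at the substituted carbon at terminal nitrogen path alone, at the transition state of the substituted carbon at terminal nitrogen path, N4-C7 and N3-C2 are about equally far along. Two quantities give nothing to tell the paths apart: the two paths are about the same in the mean share of their change in bond order that the two forming bonds have made and the charge on N4, all at the transition state.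

Next, the atoms in the forming bonds. N3 meets C7 on one path and C2 on the other, so read the two lists below atom by atom, with each atom's partner in mind. The substituted carbon at substituted nitrogen path shows a charge of -0.19 e on N3 at the transition state of the substituted carbon at substituted nitrogen path, a charge of 0.00 e on C7 and a charge of -0.20 e on C2. The substituted carbon at terminal nitrogen path shows a charge of -0.17 e on N3 at the transition state of the substituted carbon at terminal nitrogen path, a charge of -0.19 e on C2 and a charge of -0.04 e on C7.

Then the two ends of the paths, the two ring products. The reaction energy in electronic energy between the separate, relaxed molecules of the two sides at ωB97M-V/def2-TZVP//B3LYP-D3(BJ)/def2-SVP in the gas phase on the substituted carbon at substituted nitrogen path, -70.8 kcal/mol, and that on the substituted carbon at terminal nitrogen path, -71.6 kcal/mol, are about the same.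

One more pair of barriers belongs in these notes, for comparison with the pair above. The barrier in electronic energy above the separated molecules at B3LYP-D3(BJ)/def2-SVP in the gas phase on the substituted carbon at substituted nitrogen path, 12.0 kcal/mol, is lower than that on the substituted carbon at terminal nitrogen path, 14.1 kcal/mol.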